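Read as drawn, the diene `C/[CH:3]=[CH:4]/[CH:2]=[CH:1]/Cl` carries a methyl group on C3 and a chlorine on C1, its two terminal carbons, while C4 and C2 bear only hydrogen. The second molecule, `C[N:8]=[O:7]`, has a methyl group on N8, and O7 carries nothing. In the product `C[C@H:3]1[CH:4]=[CH:2][C@@H:1](Cl)[O:7][N:8]1C` the new bonds C3-N8 and C1-O7 form, and a ring closes. C4-C2 rises to a double bond; C3-C4, C2-C1 and N8-O7 each drop to a single bond. The reacting atoms form a ring of six at the transition state, and the arrangement treated is endo.

The forecaster reasoned that nitroso partners are very reactive, so that the climb should stay below that of an all-carbon cycloaddition. It thought that bringing the diene into its cisoid form would add to the cost. For the energy released, the forecaster argued that the weak nitrogen-oxygen single bond left in the ring should limit the gain. It expected the chlorine next to the new carbon-oxygen bond to trim it further.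

A convention is needed at this point: what follows is electronic energy at ωB97M-V/def2-TZVP on geometries from B3LYP-D3(BJ)/def2-SVP in the gas phase wherever nothing else is named, with each barrier counted from the separated molecules. For the saddle point the calculation gives a barrier of 11.8 kcal/mol in electronic energy above the separated molecules at ωB97M-V/def2-TZVP//B3LYP-D3(BJ)/def2-SVP in the gas phase. The blind forecast of 13.5 kcal/mol for the barrier in electronic energy above the separated molecules at ωB97M-V/def2-TZVP//B3LYP-D3(BJ)/def2-SVP in the gas phase was 1.7 kcal/mol too high, which counts as a hit. Across the whole step the computed result is a -37.7 kcal/mol reaction energy in electronic energy between the separate, relaxed molecules of the two sides at ωB97M-V/def2-TZVP//B3LYP-D3(BJ)/def2-SVP in the gas phase. On the energy of reaction, the blind forecast of -21.0 kcal/mol for the reaction energy in electronic energy between the separate, relaxed molecules of the two sides at ωB97M-V/def2-TZVP//B3LYP-D3(BJ)/def2-SVP in the gas phase was 16.7 kcal/mol too high.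

The same saddle point can be quoted with another starting point of the count. With the two molecules already associated, one obtains a barrier of 12.4 kcal/mol in electronic energy above the complex of the two partners at ωB97M-V/def2-TZVP//B3LYP-D3(BJ)/def2-SVP in the gas phase. At the level of the geometries themselves, counted from the complex of the two partners the barrier in electronic energy at B3LYP-D3(BJ)/def2-SVP in the gas phase is 2.9 kcal/mol higher than counted from the separated molecules. The depth of the complex is no sharp number here: in a double-zeta basis close partners borrow each other's basis functions, and that lowers both the complex and the transition state by a few kcal/mol against the separated molecules.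

The level of theory is the remaining variable treated for this case: keeping the structures of the saddle point and of the minima on both sides as B3LYP-D3(BJ)/def2-SVP gave them, the barrier in electronic energy above the separated molecules in the gas phase is 2.5 kcal/mol at B3LYP-D3(BJ)/def2-SVP, 10.1 kcal/mol at B3LYP/6-31G(d), 3.0 kcal/mol at B3LYP-D3(BJ)/6-31G(d) and 11.8 kcal/mol at ωB97M-V/def2-TZVP. Against the geometry's own level, in electronic energy in the gas phase, the change from B3LYP-D3(BJ)/def2-SVP to B3LYP/6-31G(d)//B3LYP-D3(BJ)/def2-SVP raises the barrier, counted from the separated molecules, by 7.6 kcal/mol. For the remaining double-zeta variant, in electronic energy in the gas phase, the change from B3LYP-D3(BJ)/def2-SVP to B3LYP-D3(BJ)/6-31G(d)//B3LYP-D3(BJ)/def2-SVP moves the barrier, counted from the separated molecules, by 0.5 kcal/mol, which counts as about the same.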